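The forecaster thought first of the six-membered ring that carries the sulfur and the aryl group. The step as drawn is `N#Cc1cccc([C@@H:4]2[CH:6]=[CH:1][CH2:8][O:7][S@@:2]2=O)c1>>N#Cc1cccc(/[CH:4]=[CH:6]\[CH:1]=[CH2:8])c1.O=[S:2]=[O:7]`. As drawn, from left to right, this step is a retro-hetero-Diels-Alder loss of sulfur dioxide from a sultine to a diene.

What has to change? The ring runs C4, C6, C1, C8, O7, S2 and back to C4. C4 bears the aryl ring with its cyano group, S2 bears an oxygen outside the ring, and C6 and C1 share the ring double bond. Two bonds break, C4-S2 and C8-O7, and sulfur dioxide leaves. C4-C6 rises to a double bond and C1-C8 rises to a double bond. C6-C1 drops to a single bond, and O7-S2 rises to a double bond in the sulfur dioxide.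

How hard should the break be? The forecaster reasoned that C4-S2 would be long and weak from the start. It reasoned that C4 would take on benzylic and allylic character as that bond stretched. The cyano-bearing aryl group should spread that character out and should lower the barrier by helping the diene conjugation as it develops. C8-O7 should start shorter and stronger, and C8 would have no substituent to help it. The forecaster expected C4-S2 to stretch more than C8-O7.

Where on the path should the transition state lie? The forecaster judged the fragmentation to be electronically uphill. The forecaster concluded that bond breaking would be far along and that the transition state would be late.

How high is the climb? Energies are given in electronic energy at ωB97M-V/def2-TZVP//B3LYP-D3(BJ)/def2-SVP in the gas phase, unless something else is named, and a barrier is counted from the minimum at the reactant end of the path. For this ring the calculation gives a barrier in electronic energy above the minimum at the reactant end of the path at ωB97M-V/def2-TZVP//B3LYP-D3(BJ)/def2-SVP in the gas phase that comes to 31.8 kcal/mol. The blind forecast of 25.0 kcal/mol for the barrier in electronic energy above the minimum at the reactant end of the path at ωB97M-V/def2-TZVP//B3LYP-D3(BJ)/def2-SVP in the gas phase lies 6.8 kcal/mol under the calculated value. The whole step comes with a reaction energy in electronic energy between the minima at the two ends of the path at ωB97M-V/def2-TZVP//B3LYP-D3(BJ)/def2-SVP in the gas phase that comes to 7.6 kcal/mol.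

How long are the breaking bonds at the saddle point? The sultine has C4-S2 at 1.90 Å at the reactant end of the path, and the saddle point has C4-S2 at 2.57 Å at the transition state. The forecast of 2.60 Å for C4-S2 is 0.03 Å longer than the calculated value and counts as a hit. The carbon-oxygen bond comes next. The optimised reactant has C8-O7 at 1.43 Å at the reactant end of the path, and the saddle point has C8-O7 at 1.88 Å at the transition state. The forecast of 2.00 Å for C8-O7 is 0.12 Å longer than the calculated value and counts as a hit.

What do the bonds look like there? The charges are IAO charges and the bond orders are of Wiberg's kind, in the IAO basis, at B3LYP-D3(BJ)/def2-SVP. The bond order of C8-O7 at the transition state, 0.46, is larger than that of C4-S2, 0.29. Along the carbon chain the saddle point shows a bond order of 1.38 for C4-C6 at the transition state, a bond order of 1.35 for C1-C8 and a bond order of 1.47 for C6-C1. The sulfur-oxygen bond inside the ring shows a bond order of 1.11 for O7-S2.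

And the charges on the departing atoms? The oxygen has a charge of -0.56 e on O7 at the reactant end of the path and then a charge of -0.64 e on O7 at the transition state. The sulfur has a charge of 1.24 e on S2 at the reactant end of the path and then a charge of 1.18 e on S2 at the transition state.

How far have the breaking bonds come? C4-S2 stands at 66% of its change in bond order, and C8-O7 stands at 52% of its change in bond order. On average the two breaking bonds stand at 59% of their change in bond order. The blind forecast that the transition state would be late does not hold: this is a central transition state.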